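`C[S@@+:8]([CH2-:9])[CH2:2][CH2:5]c1cccc(C#N)c1`

How far apart do this step's two reaction energies lie, in which direction, and what margin do I keep when I estimate that gap for a further step?

Start with the ring of five reacting atoms, H5, C9, S8, C2 and C5, all but the hydrogen marked by the labels in the reaction as drawn: `C[S@@+:8]([CH2-:9])[CH2:2][CH2:5]c1cccc(C#N)c1>>C[S:8][CH3:9].N#Cc1cccc([CH:5]=[CH2:2])c1`.

As drawn, from left to right, this step is an alpha',beta elimination of a free sulfonium ylide over five centres, the ylide carbon taking the beta hydrogen, giving an alkene and a sulfide.

On the left stands one molecule, the sulfonium ylide `[CH2-:9][S@+:8](C)[CH2:2][CH2:5]c1cccc(C#N)c1`. Its S8 bears a formal positive charge and its C9, a methylene carbon, bears a formal negative charge. A two-carbon chain joins S8 to the benzene ring: C2 is the methylene carbon bonded to S8, and C5 is the benzylic carbon that carries H5 and the ring. That ring has a cyano group meta to C5.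

On the right stand two molecules with no formal charges: dimethyl sulfide `CSC` and the cyano-substituted styrene `[CH2:2]=[CH:5]c1cccc(C#N)c1`. C5 and C2 make up the vinyl group of the styrene, with C5 as the carbon attached to the benzene ring.

The bond H5-C9 forms, which makes C9 a methyl carbon of the sulfide. The bond H5-C5 breaks, and C2-S8 breaks as well, which separates the styrene from the sulfide. C5-C2 rises to a double bond.

The level is B3LYP-D3(BJ)/def2-SVP in the gas phase, for geometries and harmonic frequencies too; the class is one in which one molecule becomes two; for both reaction energies the reactant side's energy is taken off the product side's: a difference between the separate, relaxed molecules of the two sides. For this step the calculation gives a reaction energy of -32.1 kcal/mol in electronic energy and of -33.3 kcal/mol with zero-point energy: its correction is -1.2 kcal/mol. Zero-point energy is what vibrations hold even at absolute zero; two molecules made from one have fewer vibrations together than the one had. Whatever the class, over 8,144 computed steps in which one molecule becomes two, the largest with 24 non-hydrogen atoms, the corrections centre on a median of -3.8 kcal/mol, with four in five between -5.0 kcal/mol and -2.4 kcal/mol; where no class is known, take 3.8 kcal/mol off the electronic reaction energy and keep a margin of 1.4 kcal/mol. Within the class, over 50 counted steps, the correction has its median at -1.2 kcal/mol; -1.7 kcal/mol to -1.0 kcal/mol holds four of five; this step lies inside that range. The class's rule gives a further step's reaction energy with zero-point energy as its electronic reaction energy less 1.2 kcal/mol, give or take 0.5 kcal/mol (how far that range reaches from its median); it is the correction's spread that the margin measures: how accurate the reaction energy is at this level is another matter. For this step the coarser estimate is -35.9 kcal/mol, the computed value -33.3 kcal/mol: 2.6 kcal/mol away, outside the coarser rule's margin of 1.4 kcal/mol. The class's rule on this step: -32.1 kcal/mol less 1.2 kcal/mol gives -33.3 kcal/mol, which is the computed value to the tenth; the nearer estimate is the class's.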